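Every member of this series joins the same diene, `[CH2:7]=[CH:6][C:2](=[CH2:9])F`, to a substituted quinone. In the diene the fluorine sits on C2, an inner carbon; C9 is the methylene end bonded to C2, and C7 is the methylene end bonded to C6. The dienophile of the chloro member is `O=C1C=C(Cl)C(=O)[CH:4]=[CH:3]1`. C4 and C3 each carry one hydrogen and each is bonded to a carbonyl carbon, so no varied group stands on a reacting atom. The varied group sits on the other double bond of the ring, on the carbon bonded to the carbonyl carbon that holds C4; that ring carbon lies two bonds from C4. The carbon bears chlorine in the chloro member, a methylthio group in `CSC1=CC(=O)C=CC1=O`, bromine in `O=C1C=CC(=O)C(Br)=C1` and fluorine in `O=C1C=CC(=O)C(F)=C1`. Three members thus carry a halogen there, and the methylthio member is attached through sulfur.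

The reaction as drawn for the chloro member is `F[C:2]([CH:6]=[CH2:7])=[CH2:9].O=C1C=C(Cl)C(=O)[CH:4]=[CH:3]1>>O=C1C=C(Cl)C(=O)[C@@H:4]2[CH2:7][CH:6]=[C:2](F)[CH2:9][C@H:3]12`. Two bonds form, C7-C4 and C9-C3, and the reacting atoms make a ring of six atoms at the transition state. C6-C2 rises to a double bond, C7-C6 drops to a single bond, C2-C9 drops to a single bond and C4-C3 drops to a single bond.

From the structures the forecaster reasoned that the electrophilicity of the quinone would control the barrier. The forecaster argued that a group draining electron density from the quinone would lower the barrier and that a group pushing density into the ring would raise it. The methylthio group was expected to donate a lone pair strongly and give the highest barrier. The forecaster judged that fluorine would be the least activating of the three halogens, its lone pair partly cancelling its inductive pull. Chlorine and bromine should remain net withdrawing and give the lowest barriers. The forecaster thought that bromine would come marginally below chlorine, as the more polarizable atom and the poorer donor.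

What follows is electronic energy at ωB97M-V/def2-TZVP on geometries from B3LYP-D3(BJ)/def2-SVP in the gas phase, with each barrier counted from the separated molecules, wherever nothing else is named. How high are the four barriers? The blind forecast that the barriers would rise in the order the bromo member, the chloro member, the fluoro member and the methylthio member stays open: the calculation does not settle it: in rising order of the barrier in electronic energy above the separated molecules at ωB97M-V/def2-TZVP//B3LYP-D3(BJ)/def2-SVP in the gas phase: the bromo member, 14.2 kcal/mol, and the methylthio member, 14.2 kcal/mol, and the chloro member, 14.3 kcal/mol, and the fluoro member, 14.5 kcal/mol, about the same. The four members span a range of 0.3 kcal/mol between the lowest and the highest value of the barrier in electronic energy above the separated molecules at ωB97M-V/def2-TZVP//B3LYP-D3(BJ)/def2-SVP in the gas phase in the series.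

Does the reaction energy change along with the barrier? In rising order of the reaction energy in electronic energy between the separate, relaxed molecules of the two sides at ωB97M-V/def2-TZVP//B3LYP-D3(BJ)/def2-SVP in the gas phase: the bromo member, -45.1 kcal/mol, and the fluoro member, -45.1 kcal/mol, and the chloro member, -45.0 kcal/mol, and the methylthio member, -44.7 kcal/mol, about the same.

Two other quantities concern the transition state itself, and the bond orders are of Wiberg's kind, in the IAO basis and the charges are IAO charges, at B3LYP-D3(BJ)/def2-SVP. How far have the new bonds come? The transition state is early in all four members. For the chloro quinone, C7-C4 has covered 32% of the way to its product bond order at the transition state of the chloro member, and C9-C3 has covered 38% of the way to its product bond order. With the methylthio group on the ring, C7-C4 has covered 32% of the way to its product bond order at the transition state of the methylthio member, and C9-C3 has covered 38% of the way to its product bond order. With bromine on the ring, C7-C4 has covered 32% of the way to its product bond order at the transition state of the bromo member, and C9-C3 has covered 37% of the way to its product bond order. With fluorine on the ring, C7-C4 has covered 31% of the way to its product bond order at the transition state of the fluoro member, and C9-C3 has covered 38% of the way to its product bond order.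

What of the charges on the atoms that join? The diene end bonded to the fluorinated carbon shows C9 with a charge of -0.28 e at the transition state of the chloro member, beside C9 with a charge of -0.29 e at the transition state of the methylthio member. On the quinone, the calculation finds C4 with a charge of -0.19 e at the transition state of the chloro member, beside C4 with a charge of -0.20 e at the transition state of the fluoro member.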